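What could the forecaster see? It could see the structures, the bonds that change, the level and the medium. It could see no number from the calculation. I write the step down as drawn: `COC(=O)c1ccc([C:3](=[O:5])/[CH:1]=[CH:8]\[O:2][C:9](C)=O)cc1>>COC(=O)c1ccc(/[C:3]([O:5][C:9](C)=O)=[CH:1]/[CH:8]=[O:2])cc1`.

As drawn, from left to right, this step is a 1,5-shift of an acyl group between the two oxygens of an enol ester of a 1,3-dicarbonyl compound.

I read the left side. C3 bears the aryl ring and a double bond to O5. C3 is joined to C1, C1 is double-bonded to C8, and C8 carries O2. O2 bears the acetyl carbon C9. The ring also bears a methyl ester, para to C3.

Now the right side. C9 is bonded to O5, and C8 and O2 make an aldehyde. So O5-C9 forms and O2-C9 breaks. C3-C1 rises to a double bond, and C8-O2 rises to a double bond. O5-C3 drops to a single bond, and C1-C8 drops to a single bond.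

Next, the forecast. The forecaster pictured C9 moving from O2 to O5 in a single event. It reasoned that O5 would attack as the nucleophile while O2 departed. The forecaster thought that the para ester would pull electron density from C3. That should weaken O5 as a nucleophile and raise the barrier a little. The forecaster guessed a number for the barrier of an uncatalysed step. It reasoned that the two sides would be nearly balanced, so the transition state should be close to symmetric. C9 should be roughly tetrahedral, with partial bonds to both oxygens. The forecaster expected O2-C9 to be somewhat shorter than O5-C9 at that point. It thought that the product would be slightly less stable and that the incoming bond would still be developing. Both lengths should lie in the usual range for partial carbon-oxygen bonds. The forecaster concluded that the saddle point would be central.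

I turn to the calculation and settle the convention: unless something else is named, an energy here is an electronic energy at PBE0-D3(BJ)/def2-SVP on geometries from B3LYP-D3(BJ)/def2-SVP in the gas phase, and a barrier is counted from the reactant at its lowest located minimum. I take the two sides of the reaction now. The calculation gives a reaction energy in electronic energy between the separate, relaxed molecules of the two sides at PBE0-D3(BJ)/def2-SVP//B3LYP-D3(BJ)/def2-SVP in the gas phase that comes to 1.8 kcal/mol. How high is the climb? The computed answer is a barrier in electronic energy above the reactant at its lowest located minimum at PBE0-D3(BJ)/def2-SVP//B3LYP-D3(BJ)/def2-SVP in the gas phase that comes to 14.0 kcal/mol. The blind forecast of 28.0 kcal/mol for the barrier in electronic energy above the reactant at its lowest located minimum at PBE0-D3(BJ)/def2-SVP//B3LYP-D3(BJ)/def2-SVP in the gas phase came out 14.0 kcal/mol too high.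

I go to the geometry. I begin with the bond that breaks. The path opens with O2-C9 at 1.40 Å at the reactant end of the path. The saddle point has O2-C9 at 1.77 Å at the transition state. The forecast of 1.80 Å for O2-C9 came out 0.03 Å too long, which counts as a hit.

I take the bond that forms. The saddle point has O5-C9 at 1.76 Å. The forecast of 1.88 Å for O5-C9 came out 0.12 Å too long, which counts as a hit. The path closes with O5-C9 at 1.39 Å at the product end of the path. I set the two side by side. O5-C9 at the transition state, 1.76 Å, and O2-C9, 1.77 Å, are about the same.

I need a scale for the electrons. The charges are IAO charges and the bond orders are of Wiberg's kind, in the IAO basis, at B3LYP-D3(BJ)/def2-SVP. I check the charges on the three atoms at the centre of the move. The reactant end has a charge of -0.44 e on O5 at the reactant end of the path, and the saddle point has a charge of -0.40 e on O5 at the transition state. For the departing oxygen I find a charge of -0.32 e on O2 at the reactant end of the path, and then a charge of -0.38 e on O2 at the transition state. The acetyl carbon has a charge of 0.55 e on C9 at the reactant end of the path, and then a charge of 0.55 e on C9 at the transition state.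

Now the bonds at the top of the climb. The optimised structure has O5-C9 with a bond order of 0.45 and O2-C9 with a bond order of 0.45. Along the chain I read C3-C1 with a bond order of 1.32 and C1-C8 with a bond order of 1.39. At the two ends of the chain I read C8-O2 with a bond order of 1.44 and O5-C3 with a bond order of 1.39. Along the path the bonds change in one stage.

The saddle point has a single imaginary frequency of 388i cm-1. In that mode, O5-C9 makes up 45% of the stretching of the two forming and breaking bonds in the imaginary mode, and O2-C9 makes up 55% of the stretching of the two forming and breaking bonds in the imaginary mode.

How far have the bonds come? O5-C9 has covered 47% of the way to its product bond order at the transition state, and O2-C9 has covered 53% of the way to its product bond order. The two forming and breaking bonds have made 50% of their change in bond order on average. The blind forecast that the transition state would be central holds: the saddle point is central.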